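On the azide side, the reacting atoms are the three nitrogens of `Fc1ccc([N:5]=[N+:3]=[N-:8])cc1`: N5 carries the aryl group, a phenyl ring with a fluorine para to the point of attachment; N3 is the central nitrogen, with the formal positive charge; and N8 is the terminal nitrogen, with the formal negative charge and no substituent. The partner is `CS[C:6]#[C:4]C`, an internal alkyne whose two carbons carry different groups: C4 bears a methyl group, and C6 bears a methylthio group, attached through its sulfur. Neither alkyne carbon bears a hydrogen.

The whole change is written `Fc1ccc([N:5]=[N+:3]=[N-:8])cc1.CS[C:6]#[C:4]C>>CS[c:6]1[n:8][n:3][n:5](-c2ccc(F)cc2)[c:4]1C`. The two ends of the azide add across the alkyne. A new bond N5-C4 forms between the aryl-bearing nitrogen and the methyl-bearing carbon, and a new bond N8-C6 forms between the terminal nitrogen and the sulfur-bearing carbon. N5-N3 and N3-N8, double bonds in the azide as drawn, and C4-C6, a triple bond in the alkyne as drawn, all stand in the product as ring bonds. Every atom of both reactants is kept in the product, `CSc1nnn(-c2ccc(F)cc2)c1C`.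

That product is a triazole, and its ring has five atoms, three of them nitrogen and two of them carbon. The aryl group stays on N5, with its fluorine still para to the ring nitrogen. The methyl group stays on C4, which neighbours N5. The methylthio group stays on C6, which stands between C4 and N8. N3 lies between N5 and N8, and the ring nitrogens N3 and N8 carry no substituent.

For this reaction's class there is a card, counted over 56 reactions that we computed ourselves; as drawn, each is a 1,3-dipolar cycloaddition of an azide to an alkyne, and each has a path that joins its two ends; all of them pair an azide with an internal alkyne or ethyne; the same holds of this reaction, which is not one of them. The level is ωB97M-V/def2-TZVP//B3LYP-D3(BJ)/def2-SVP in the gas phase, the energies are electronic, and a barrier counts from the separated molecules. Eight of ten barriers of the card lie between 15.1 kcal/mol and 21.6 kcal/mol; the median, 20.0 kcal/mol, is the estimate for this reaction. How far such an estimate carries, the members show: left out in turn and given the median of the others, they are missed by 2.0 kcal/mol on the mean; for 75% of them the estimate lies within two kcal/mol. Calculated, this reaction's barrier is 19.9 kcal/mol. That lies inside the span of the card's middle eight tenths. At 0.1 kcal/mol too high, the estimate's miss is smaller than the card's mean error of 2.0 kcal/mol. At the saddle point, for N5-C4 the card's middle eight tenths run from 2.15 Å to 2.30 Å; the median of all, 2.23 Å, is the estimate; the calculated length, 2.24 Å, lies 0.01 Å from it; for N8-C6 the card's middle eight tenths run from 2.12 Å to 2.25 Å; the median of all, 2.16 Å, is the estimate; the calculated length, 2.15 Å, lies 0.01 Å from it. Which of the two forming bonds is the longer, the estimate has right: N5-C4. As judged by how far its bonds have changed, the saddle point is early.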